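`CC(=O)[C:7]#[N+:9][O-:2].C[C:1]#[C:4]c1ccco1`

C7-C4 and O2-C1 are the bonds to be made in `CC(=O)[C:7]#[N+:9][O-:2].C[C:1]#[C:4]c1ccco1>>CC(=O)[c:7]1[n:9][o:2][c:1](C)[c:4]1-c1ccco1`.

As drawn, from left to right, this step is a 1,3-dipolar cycloaddition of a nitrile oxide to an alkyne.

What does each molecule bring? In `CC(=O)[C:7]#[N+:9][O-:2]`, C7 carries an acetyl group and is triple-bonded to N9, which bears a positive formal charge and is joined to O2, which bears a negative one. In `C[C:1]#[C:4]c1ccco1`, C1 and C4 are the two ends of a carbon-carbon triple bond; C1 carries a methyl group, and C4 carries a furan ring, attached through the ring carbon next to the furan oxygen.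

Which atom meets which? The new bond C7-C4 joins the carbon bearing the acetyl group to the carbon bearing the furan ring. The new bond O2-C1 joins the oxygen to the carbon bearing the methyl group.

Does any bond have to break? None does. C7-N9 and C4-C1, triple bonds in the reactants, stand as ring bonds in `CC(=O)[c:7]1[n:9][o:2][c:1](C)[c:4]1-c1ccco1`, an isoxazole whose five ring atoms run C7, N9, O2, C1, C4. Its drawing carries no formal charge.

As its zero a barrier has the separated molecules; every barrier here is an electronic energy at B3LYP-D3(BJ)/def2-SVP; the geometries are those optimised in the gas phase, and a solvent model enters by single-point energies on them.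

This step's barrier stands at 10.7 kcal/mol in the gas phase and at 11.7 kcal/mol in a conductor-like polarizable continuum model of toluene; the shift with the change of medium is +1.0 kcal/mol.

Among the steps counted for the class, 285 in all, the shift of the barrier has +1.1 kcal/mol as its median and +0.6 kcal/mol to +1.6 kcal/mol as the span of eight in ten; this step, itself counted, lies within that span.

For a further step that belongs to this class, the class's rule gives that step's barrier in the conductor-like model of toluene as the one in the gas phase plus 1.1 kcal/mol, the margin being 0.5 kcal/mol (so far does the span reach from its median); what the margin covers is the shift's spread among the counted steps, not a model's error.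

Taking this step as the case, 10.7 kcal/mol plus 1.1 kcal/mol is 11.8 kcal/mol; the calculation in the conductor-like model of toluene gives 11.7 kcal/mol; the gap, 0.1 kcal/mol, lies inside the margin; with nothing added the gap would be 1.0 kcal/mol.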